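Start at the reactant end of the path, where every bond is still as drawn and the molecule is one open chain of ten carbons, the left side of this reaction: `C(CC[CH:9]=[CH2:2])C/[CH:4]=[CH:3]/[CH:8]=[CH2:5]>>C1CC[C@@H:9]2[C@H:4](C1)[CH:3]=[CH:8][CH2:5][CH2:2]2`.

As drawn, from left to right, this step is an intramolecular Diels-Alder reaction.

Walk along the chain from one end. C5 is a terminal methylene carbon, double-bonded to C8. C8 is joined by a single bond to C3, and C3 is double-bonded to C4, so these four carbons make up the diene. The C3-C4 double bond is drawn trans, with C8 on one side and the tether on the other. From C4, four methylene groups run in a row to C9, and C9 is double-bonded to C2, the second terminal methylene carbon. That last pair is the alkene.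

Next, check what each reacting carbon carries. C5 and C2 each hold two hydrogens and nothing else. C8 and C3 each hold one hydrogen. C4 and C9 each hold one hydrogen and one end of the tether, so a methylene group stands next to each of them. The molecule is a plain hydrocarbon: there is no heteroatom anywhere, and no ester, ketone, nitrile or halogen on or next to these carbons. The tether is the one thing attached to the diene and the alkene.

Now the bookkeeping between the two drawings. Two bonds form: C5-C2 closes at the methylene ends, and C4-C9 closes at the tethered ends. Nothing breaks outright. C5-C8, C3-C4 and C2-C9 each drop to a single bond, and C8-C3 rises to a double bond. Three double bonds go in and one comes out.

Read the product on the right. C2, C5, C8, C3, C4 and C9 now make a six-membered ring, with its one double bond between C3 and C8. C4, C9 and the four methylene groups make a second six-membered ring, and the two rings share the new C4-C9 bond. C4 and C9 each keep one hydrogen and are drawn as defined stereocentres. A straight chain has become a fused bicycle in a single step.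

The shape of the transition state is cis.

How far a bond has come means the share that it has made of its change in Wiberg bond order between the path's two ends; energies are electronic, at B3LYP-D3(BJ)/def2-SVP, in the gas phase, counted from the minimum at the reactant end of the path.

This step's barrier is 14.7 kcal/mol and its reaction energy -41.7 kcal/mol.

The saddle point has C5-C2 at 2.26 Å (bond order 0.36) and C4-C9 at 2.30 Å (bond order 0.31).

34%: so far, on the mean, the two forming bonds have come at the saddle point; over 166 steps of the class, computed alike, the median is 35%, and the middle eight tenths run from 33% to 38%: this step lies at the lower edge of that span, within a point of its end.

Halved at the median of their reaction energies, -36.3 kcal/mol, these steps show a median of 34% at the saddle points of the more downhill half and of 37% in the other half: in this class the bonds have come less far at the saddle points of the more downhill steps; this step is of the more downhill half.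

Its class beside two others computed alike, in the order of their median reaction energies; each gives that median and the median of how far the bonds have come at the saddle points: this step's own class, 166 steps: -36.3 kcal/mol, 35%; 415 steps of the kind a 1,3-dipolar cycloaddition of a nitrone to an alkene: -20.9 kcal/mol, 39%; 58 steps of the kind a 1,5-electrocyclisation of a vinyldiazo compound to a 3H-pyrazole: -2.4 kcal/mol, 41%.

Eight of ten or more of the steps of this step's class keep within 3 points of its median; allow for as much on a next step of the class; less far the more downhill that next step is. At the more reliable ωB97M-V/def2-TZVP the median reaction energy for the 1,5-electrocyclisation of a vinyldiazo compound to a 3H-pyrazole would be about -9 kcal/mol in place of -2.4 kcal/mol.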